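`COC(OC)[C:8](=[C:7]=[O:1])[C:6](C)=[O:9].C[C:4]#[CH:2]>>COC(OC)[c:8]1[c:7](=[O:1])[c:4](C)[cH:2][o:9][c:6]1C`

`C[C:6](=[O:9])[C:8](C1CCCC1)=[C:7]=[O:1].C[C:4]#[CH:2]>>C[c:6]1[o:9][cH:2][c:4](C)[c:7](=[O:1])[c:8]1C1CCCC1`

The two reactions drawn here belong to one class: read from left to right, each is a [4+2] cycloaddition of an alpha-oxoketene with an alkyne to a 4H-pyran-4-one.

Both reactions share the alkyne partner, propyne, whose terminal carbon C2 carries a hydrogen and whose internal carbon C4 carries a methyl group. Both alpha-oxoketenes also share one reacting skeleton: the ketene unit runs from C8 through C7 to O1, and C8 also carries an acetyl group, whose carbonyl carbon C6 is double-bonded to O9 and bears a methyl group. In each reaction two bonds form, O9-C2 and C7-C4. No bond breaks outright: O9-C6 drops to a single bond, C8-C7 drops to a single bond, C6-C8 rises to a double bond, and C2-C4 drops to a double bond.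

The one changed group stands on C8. The dimethoxymethyl member has there a carbon bearing one hydrogen and two methoxy groups; the cyclopentyl member has a saturated five-membered carbon ring, joined through one ring carbon. C8 forms no new bond and sits next to C7, which gains one.

Each product holds a six-membered ring with one oxygen and a ketone carbonyl opposite it. O9 is the ring oxygen, flanked by C2, which keeps its hydrogen, and C6, which keeps its methyl group. C7 carries O1 and is flanked by C4, with its methyl group, and C8, with the changed group.

The level B3LYP-D3(BJ)/def2-SVP and the gas phase apply to every barrier here; a gap is called only where it is larger than 1.0 kcal/mol; the zero of both barriers is the separated molecules; no structure is optimised anew for the other kind of energy: geometries and harmonic frequencies are those of B3LYP-D3(BJ)/def2-SVP; to get the zero-point-corrected energy, the harmonic vibrations' zero-point energy is added to the electronic energy.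

For the dimethoxymethyl member the barrier in electronic energy is 17.9 kcal/mol, for the cyclopentyl member it is 20.1 kcal/mol: the dimethoxymethyl member has the lower barrier, by 2.2 kcal/mol.

In the zero-point-corrected energy one finds a barrier of 19.2 kcal/mol for the dimethoxymethyl member and of 21.2 kcal/mol for the cyclopentyl member, a gap of 2.0 kcal/mol with the dimethoxymethyl member as the lower.

From electronic energy to the zero-point-corrected energy the dimethoxymethyl member's barrier moves by +1.3 kcal/mol and the cyclopentyl member's by +1.1 kcal/mol; the gap between the two, counted as the cyclopentyl member's barrier less the dimethoxymethyl member's, changes from +2.2 kcal/mol to +2.0 kcal/mol, by 0.2 kcal/mol.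

Taking the counted pairs of the class together, 299 pairs of 216 reactions, the median size of a barrier's move is 1.0 kcal/mol, that of a gap's move 0.1 kcal/mol; 0.2 kcal/mol or less is the move of eight gaps in ten; where the gap is called in electronic energy, in 196 pairs, the order holds in the zero-point-corrected energy in 194, turns in none and is too close to call in 2; this pair is one of those counted.

As for a further pair of this class, the gap in electronic energy stands for the gap in the zero-point-corrected energy, give or take 0.2 kcal/mol in eight cases of ten; a single barrier is another matter: its median move, 1.0 kcal/mol, is at least twice the gap's, 0.1 kcal/mol; how true the harmonic treatment is lies outside these numbers.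

For this pair the gap's move is 0.2 kcal/mol: within the 0.2 kcal/mol that covers eight cases of ten; the order of the two holds, with the dimethoxymethyl member the lower in electronic energy as in the zero-point-corrected energy.

How often such an estimate holds was counted on some computed cases of the class; for further cases it may hold less often.

On the same geometries the more reliable ωB97M-V/def2-TZVP gives electronic barriers of 25.5 kcal/mol for the dimethoxymethyl member and 26.9 kcal/mol for the cyclopentyl member.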